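What can be read off the drawing before any calculation? The reaction of the propyl member is `CCC[c:11]1[n:1][n:5][cH:7][n:2][n:10]1.C[C:6]#[CH:4]>>CCC[C@:11]12[N:1]=[N:5][C@H:7]([N:2]=[N:10]1)[CH:4]=[C:6]2C`. Two bonds form, C11-C6 and C7-C4, and the product is bicyclic. In the ring partner, C11 carries the propyl group and C7 carries hydrogen; in the alkyne, C6 carries a methyl group and C4 carries hydrogen. The second reaction keeps the same alkyne and replaces the ring partner by `Br[c:11]1[n:1][n:5][cH:7][n:2][n:10]1`. Bromine takes the place of the propyl group on C11, and nothing else is changed. The change sits directly on an atom that gains a bond.

What might that change do? The forecaster reasoned that the four ring nitrogens would make the ring draw electron density from the alkyne into its empty orbital. A bromo group should withdraw electron density and lower that orbital; a propyl group should raise it and make the ring a poorer acceptor. The forecaster expected the bromo member to have the clearly lower barrier. The forecaster judged that a halogen set against an alkyl group would have a moderate effect.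

Here the level is ωB97M-V/def2-TZVP//B3LYP-D3(BJ)/def2-SVP in the gas phase, energies are told in electronic energy and a barrier is measured from the separated molecules, save where something else is named. The blind forecast that the bromo member would have the lower barrier holds: the barrier in electronic energy above the separated molecules at ωB97M-V/def2-TZVP//B3LYP-D3(BJ)/def2-SVP in the gas phase for the propyl member, 19.1 kcal/mol, is higher than that for the bromo member, 18.0 kcal/mol. On the gap between them, the blind forecast of 2.5 kcal/mol for the gap by which the bromo member would lie below the other, both barriers taken in electronic energy above the separated molecules at ωB97M-V/def2-TZVP//B3LYP-D3(BJ)/def2-SVP in the gas phase, came out 1.4 kcal/mol too large, which counts as a hit. What is that difference by itself? The barrier in electronic energy above the separated molecules at ωB97M-V/def2-TZVP//B3LYP-D3(BJ)/def2-SVP in the gas phase of the propyl member lies 1.1 kcal/mol above that of the bromo member.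

What has to be known next is where the atoms stand at each saddle point. By bond order is meant the Wiberg bond order in the IAO basis, by charge the IAO charge, at B3LYP-D3(BJ)/def2-SVP. Where on the path does each saddle point lie? The transition state is early in both members. The bond to ask about is C11-C6, on the carbon that carries the changed group. How long is it in each member? C11-C6 at the transition state of the bromo member, 2.44 Å, is longer than that bond at the transition state of the propyl member, 2.36 Å. What of C7-C4, at the other ring carbon? C7-C4 at the transition state of the bromo member, 2.01 Å, is shorter than that bond at the transition state of the propyl member, 2.06 Å. Within the bromo member, how do the two bonds compare? At the transition state of the bromo member, C11-C6 is less advanced than C7-C4. And what do the two distances show in the propyl member? C7-C4 at the transition state of the propyl member, 2.06 Å, is shorter than C11-C6, 2.36 Å.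

What charge sits on the carbon that carries the group? The charge on C11 at the transition state of the bromo member, 0.08 e, is more negative than that at the transition state of the propyl member, 0.18 e. And on C6, its partner in the new bond? The charge on C6 at the transition state of the propyl member, 0.02 e, is more negative than that at the transition state of the bromo member, 0.05 e. What of C7 and C4? The two members are about the same in the charge on C7 and the charge on C4, all at the transition state.

Where does the step end? The reaction energy in electronic energy between the separate, relaxed molecules of the two sides at ωB97M-V/def2-TZVP//B3LYP-D3(BJ)/def2-SVP in the gas phase for the bromo member, -40.1 kcal/mol, is lower than that for the propyl member, -38.4 kcal/mol.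

Does the C11-C6 distance at the transition state go along with the barrier?

In this pair the lower barrier in electronic energy above the separated molecules at ωB97M-V/def2-TZVP//B3LYP-D3(BJ)/def2-SVP in the gas phase goes with the longer C11-C6 distance at the transition state.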